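Bonds to make and break in `C/[N:8]=[C:2](\C)[O:4][c:6]1ccc(C(=O)C(F)(F)F)cc1>>C[N:8]([C:2](C)=[O:4])[c:6]1ccc(C(=O)C(F)(F)F)cc1`: C6-N8 forms and C6-O4 breaks. In the same step O4-C2 rises to a double bond and C2-N8 drops to a single bond. As drawn, from left to right, this step is a Chapman rearrangement.

Reading the drawing: C6 is the ring carbon that carries O4 on the left side and N8 on the right side. The trifluoroacetyl group stands para to C6 on both sides. O4 and N8 both stay on C2, and C2 and N8 each keep their methyl group, so the ring carbon simply changes partner, from oxygen to nitrogen.

Open questions for these notes. How high is the saddle point for that change of partner? Where does the product lie against the reactant? And how far do those two numbers differ from level to level?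

The saddle point and the minima on both sides were optimised at B3LYP-D3(BJ)/def2-SVP, the geometry's own level. Every other level here is a single point on those geometries: the structures stay put and only the energy is evaluated anew. Note to self: keep each number with its level.

Convention for what comes next: the level is B3LYP-D3(BJ)/def2-SVP in the gas phase and the energies are given in electronic energy, unless something else is named; a barrier is counted from the reactant at its lowest located minimum. Starting from the geometry's own level, the step has a barrier in electronic energy above the reactant at its lowest located minimum at B3LYP-D3(BJ)/def2-SVP in the gas phase that comes to 34.4 kcal/mol. Beside it stands a reaction energy in electronic energy between the separate, relaxed molecules of the two sides at B3LYP-D3(BJ)/def2-SVP in the gas phase that comes to -19.7 kcal/mol.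

Next comes the same basis set with the dispersion term taken away. What are the two numbers now? The step has a barrier in electronic energy above the reactant at its lowest located minimum at B3LYP/def2-SVP//B3LYP-D3(BJ)/def2-SVP in the gas phase that comes to 34.8 kcal/mol. For the two sides there is a reaction energy in electronic energy between the separate, relaxed molecules of the two sides at B3LYP/def2-SVP//B3LYP-D3(BJ)/def2-SVP in the gas phase that comes to -17.3 kcal/mol. The dispersion term has its own entry in these notes: at B3LYP-D3(BJ)/def2-SVP, in electronic energy, the D3(BJ) dispersion term moves the barrier, counted from the reactant at its lowest located minimum, by 0.4 kcal/mol, which counts as about the same.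

Then a second basis set, with the dispersion term back in place. Here the step has a barrier in electronic energy above the reactant at its lowest located minimum at B3LYP-D3(BJ)/def2-TZVP//B3LYP-D3(BJ)/def2-SVP in the gas phase that comes to 34.1 kcal/mol. The two sides come with a reaction energy in electronic energy between the separate, relaxed molecules of the two sides at B3LYP-D3(BJ)/def2-TZVP//B3LYP-D3(BJ)/def2-SVP in the gas phase that comes to -18.8 kcal/mol. How far is that from the geometry's own level? Going from B3LYP-D3(BJ)/def2-SVP to B3LYP-D3(BJ)/def2-TZVP//B3LYP-D3(BJ)/def2-SVP, in electronic energy in the gas phase, moves the barrier, counted from the reactant at its lowest located minimum, by 0.3 kcal/mol, which counts as about the same.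

The last level differs from the geometry's own level in functional and in basis set at once. The step has a barrier in electronic energy above the reactant at its lowest located minimum at M06-2X/6-31G(d)//B3LYP-D3(BJ)/def2-SVP in the gas phase that comes to 37.6 kcal/mol. For the two sides I note a reaction energy in electronic energy between the separate, relaxed molecules of the two sides at M06-2X/6-31G(d)//B3LYP-D3(BJ)/def2-SVP in the gas phase that comes to -17.7 kcal/mol. And the distance from the geometry's own level? Going from B3LYP-D3(BJ)/def2-SVP to M06-2X/6-31G(d)//B3LYP-D3(BJ)/def2-SVP, in electronic energy in the gas phase, raises the barrier, counted from the reactant at its lowest located minimum, by 3.2 kcal/mol.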